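`C[C:8](=O)[OH:3].C[C:2](N)=[CH2:4]`

Start with what sits on the reacting atoms, since you can read that straight off the drawing. In the first molecule, acetic acid, C8 is the carboxyl carbon: it bears a methyl group, a carbonyl oxygen and the hydroxyl oxygen O3. In the second molecule, C2 bears a methyl group and an amino group, and a double bond joins it to C4, a methylene end. Here is the step as drawn: `C[C:8](=O)[OH:3].C[C:2](N)=[CH2:4]>>C[C:8](=O)[C@@:2](C)(N)[CH2:4][OH:3]`. What changes in this step is this: a carbon-carbon bond forms, a carbon-oxygen bond forms, a carbon-oxygen bond breaks and a carbon-carbon double bond becomes a single bond; the class of this step holds steps that start from two molecules, taken from a public data set and computed anew, that share one pattern of such changes with it. The class takes in which changing bonds share an atom and leaves out all else in a structure; in size the members go up to 10 non-hydrogen atoms. Now put your labels on those changes. Which atoms pair up? The new bond C8-C2 joins the carboxyl carbon to the substituted end of the double bond, and the new bond O3-C4 joins the hydroxyl oxygen to the methylene end. And what is lost? C8-O3 breaks, and C2-C4 drops to a single bond. What do these four atoms make at the saddle point? C8, C2, C4 and O3 form a ring of four atoms there. What is new in the product? C8 is now a ketone carbon bound to C2. C2 is a saturated carbon carrying four different groups: methyl, amino, the acetyl group and a hydroxymethyl group, whose carbon C4 now bears O3. The two barriers told here count from the separated molecules; in this class two molecules meet at the saddle point; all at B3LYP-D3(BJ)/def2-SVP, geometries and harmonic frequencies too, as ideal gases at 298.15 K and 1 atm each. Three terms lead from the electronic barrier to the free energy of activation: zero-point energy, thermal enthalpy, and minus the temperature times the entropy, each as a change. The electronic barrier of this step, 61.3 kcal/mol, becomes 75.1 kcal/mol in free energy: the correction amounts to +13.8 kcal/mol. Taken alone the entropy term amounts to +14.0 kcal/mol; joining two freely moving molecules into one unit at the saddle point trades translation and rotation for vibration. Over 170 counted steps of the class: a median correction of +12.6 kcal/mol, +9.8 kcal/mol to +14.2 kcal/mol for four in five; this step's correction lies inside that range. An estimate for a further step of the class: its electronic barrier and 12.6 kcal/mol on top, give or take 2.8 kcal/mol; at least four counted steps in five bear that out. For this step the sum is 73.9 kcal/mol, the computed barrier 75.1 kcal/mol: a gap of 1.2 kcal/mol, inside the margin.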